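The bonds to be made and broken, by their atom labels, can be read from the reaction as drawn: `COC(=O)[C:6]1=[C:2](c2ccc(Br)cc2)[C@H:9]2O[C@@H:1]1[CH:8]=[CH:4]2>>COC(=O)[c:6]1[c:2](-c2ccc(Br)cc2)[cH:9]o[cH:1]1.[CH:4]#[CH:8]`. As drawn, from left to right, this step is a retro-Diels-Alder loss of an alkyne from a 7-oxanorbornadiene to a furan. The reactant is `COC(=O)[C:6]1=[C:2](c2ccc(Br)cc2)[C@@H:9]2[CH:4]=[CH:8][C@H:1]1O2`. Two bonds have to break, the single bonds C9-C4 and C1-C8, and no new pair of atoms becomes bonded: each remaining change is a change of order between atoms that are already joined. C1 and C9 are the two bridgehead carbons of the bicycle, each bearing one hydrogen, and three bridges join them. One bridge is a single oxygen atom. A second is the two-carbon unit of C8 and C4, a double bond with one hydrogen on each carbon; C8 is bound to C1 and C4 to C9. The third is the substituted unit of C6 and C2, also a double bond: C6 is bound to C1 and bears the methyl ester group, and C2 is bound to C9 and bears the para-bromophenyl group. The bicycle holds two five-membered rings, each containing the oxygen, and one six-membered ring made of the six carbons. Breaking C9-C4 and C1-C8 removes the unit of C8 and C4 from the bicycle. C8-C4 rises to a triple bond, and that unit leaves as the alkyne `C#C`, with one hydrogen on each carbon. In the ring that stays, made of the oxygen, C1, C6, C2 and C9, the C2-C6 double bond drops to a single bond, C9-C2 rises to a double bond and C6-C1 rises to a double bond. That ring is now the furan `COC(=O)[c:6]1[cH:1]o[cH:9][c:2]1-c1ccc(Br)cc1`, with the ester group on C6, the para-bromophenyl group on C2, and a hydrogen on each of C1 and C9, the carbons bonded to the oxygen. Counted from the reactant at its lowest located minimum; in this class one molecule passes through the saddle point; all at B3LYP-D3(BJ)/def2-SVP in the gas phase, the geometries and harmonic frequencies too. Vibrations keep half a quantum each even at absolute zero: the zero-point energy; its change on the way to the saddle point goes into the barrier. 40.1 kcal/mol in electronic energy, 36.5 kcal/mol with zero-point energy: a correction of -3.6 kcal/mol. 196 reactions counted for the class: a median correction of -2.9 kcal/mol, four in five between -3.4 kcal/mol and -2.3 kcal/mol. A margin of 0.6 kcal/mol around the electronic barrier less 2.9 kcal/mol took in at least four in five of these reactions: keep it for a further reaction. What the median correction gives here, 37.2 kcal/mol, misses the computed 36.5 kcal/mol by 0.7 kcal/mol: outside the margin.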